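Which bonds are new and which are gone in the step `C/[N:3]=[C:1](\C)[O:6][c:2]1cccc(-c2ccoc2)c1>>C[N:3]([C:1](C)=[O:6])[c:2]1cccc(-c2ccoc2)c1`, and what stands at its reacting atoms?

Each of N3 and C1 carries a methyl group, and C2 belongs to a six-membered benzene ring that bears a five-membered furan ring, joined through a beta carbon of the furan, at the position meta to C2.

As drawn, from left to right, this step is a Chapman rearrangement.

The two ring neighbours of C2 each bear a hydrogen, and one of them stands between C2 and the ring carbon that holds the furan ring.

The molecule on the reactant side is an aryl imidate. In it, O6 bridges C1 and the ring carbon C2, and N3 has two neighbours, C1 and its methyl group.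

The molecule on the product side is an acetamide. Its nitrogen N3 has three carbon neighbours, namely C1, C2 and the methyl carbon, and it bears no hydrogen. Its oxygen O6 has C1 as its sole neighbour.

Neither molecule has a formal charge, and the two are isomers, built from the same atoms.

The new bond on the product side is C2-N3, which ties the benzene ring directly to the nitrogen. The bond that is gone is C2-O6, which tied that ring to the oxygen.

At C1, the drawing changes as well: C1-N3 drops to a single bond, and O6-C1 rises to a double bond.

All energies are electronic energies in the gas phase; both levels are run on one set of geometries, from B3LYP-D3(BJ)/def2-SVP; by reaction energy is meant the difference between the reactant and the product, each at its lowest located minimum.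

The reaction energy of this step is -19.8 kcal/mol at M06-2X/def2-TZVP, -21.2 kcal/mol at ωB97M-V/def2-TZVP; the shift is -1.4 kcal/mol.

For this class (151 counted steps), the shift has its median at -1.2 kcal/mol; -1.7 kcal/mol to -0.7 kcal/mol holds eight of ten; this step is among those counted and lies inside that span.

On a further step of the class, the class's rule gives its reaction energy at ωB97M-V/def2-TZVP as the one at M06-2X/def2-TZVP less 1.2 kcal/mol, give or take 0.5 kcal/mol, that span's farthest reach from its median; what the margin covers is the shift's spread among the counted steps, not the error of either level.

Worked on this step, -19.8 kcal/mol less 1.2 kcal/mol makes -21.0 kcal/mol; the value computed at ωB97M-V/def2-TZVP is -21.2 kcal/mol; the difference, 0.2 kcal/mol, is inside the margin.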